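What happens to the barrier of the step `CC(C)C/[CH:7]=[CH:3]/[CH2:1][Se@@:5](C)=[O:4]>>CC(C)C[C@@H:7]([CH:3]=[CH2:1])[O:4][Se:5]C` when the isobutyl group on C7 is exchanged for a 3-(trifluoromethyl)phenyl group, giving the reactant `C[Se@@](=O)C/C=C/c1cccc(C(F)(F)F)c1`?

In both drawn reactants, Se5 carries a methyl group and O4 and is bonded to the methylene carbon C1. C1 is joined to C3, and C3 is double-bonded to C7. The varied group sits directly on C7, an atom that gains a bond. C7-O4 forms and C1-Se5 breaks, and the reacting atoms form a ring of five atoms at the transition state.

From the structures, the forecaster expected the aryl ring to conjugate with the C3-C7 double bond of the reactant. That alone would raise the aryl member's barrier. The forecaster reasoned that C7 would carry partly cationic character at the transition state. It reasoned that the ring would stabilise this delocalised array more than the reactant's alkene, and it judged that the isobutyl group would offer no such delocalisation. The forecaster expected the 3-(trifluoromethyl)phenyl member to have the lower barrier, and it thought that the trifluoromethyl group would limit the gap.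

Unless something else is named, an energy here is an electronic energy at ωB97M-V/def2-TZVP on geometries from B3LYP-D3(BJ)/def2-SVP in the gas phase and a barrier is counted from the minimum at the reactant end of the path. The blind forecast that the 3-(trifluoromethyl)phenyl member would have the lower barrier does not hold: the barrier in electronic energy above the minimum at the reactant end of the path at ωB97M-V/def2-TZVP//B3LYP-D3(BJ)/def2-SVP in the gas phase for the isobutyl member, 15.3 kcal/mol, is lower than that for the 3-(trifluoromethyl)phenyl member, 16.4 kcal/mol. On the size of the gap, the blind forecast of 2.0 kcal/mol for the gap by which the 3-(trifluoromethyl)phenyl member would lie below the other, both barriers taken in electronic energy above the minimum at the reactant end of the path at ωB97M-V/def2-TZVP//B3LYP-D3(BJ)/def2-SVP in the gas phase, came out 3.1 kcal/mol too large. From one member to the other, the barrier in electronic energy above the minimum at the reactant end of the path at ωB97M-V/def2-TZVP//B3LYP-D3(BJ)/def2-SVP in the gas phase of the isobutyl member lies 1.1 kcal/mol below that of the 3-(trifluoromethyl)phenyl member.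

Now the two transition states, one bond at a time. The bond orders are of Wiberg's kind, in the IAO basis and the charges are IAO charges, at B3LYP-D3(BJ)/def2-SVP. The varied group stands on C7. The bond to ask about next is C7-O4. The two members are about the same in the share of its change in bond order that C7-O4 has made, the charge on C7 and the charge on C1, all at the transition state.

The other bond is C1-Se5. Here the share of its change in bond order that C1-Se5 has made at the transition state of the isobutyl member, 47%, is smaller than that at the transition state of the 3-(trifluoromethyl)phenyl member, 56%. At the transition state of the 3-(trifluoromethyl)phenyl member, C7-O4 is less advanced than C1-Se5. Se5 stands at the end of that bond, and the charge on Se5 at the transition state of the isobutyl member, 0.75 e, is more positive than that at the transition state of the 3-(trifluoromethyl)phenyl member, 0.72 e.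

Beyond the transition state lies the product, `C=C[C@H](CC(C)C)O[Se]C` for the isobutyl member and `C=C[C@@H](O[Se]C)c1cccc(C(F)(F)F)c1` for the other. For the two ends of the path, the reaction energy in electronic energy between the minima at the two ends of the path at ωB97M-V/def2-TZVP//B3LYP-D3(BJ)/def2-SVP in the gas phase for the 3-(trifluoromethyl)phenyl member, -12.3 kcal/mol, and that for the isobutyl member, -13.3 kcal/mol, are about the same.

The isobutyl member also has a barrier for the isobutyl member of 7.5 kcal/mol in electronic energy above the minimum at the reactant end of the path at B3LYP-D3(BJ)/def2-SVP in the gas phase. The 3-(trifluoromethyl)phenyl member also has a barrier for the 3-(trifluoromethyl)phenyl member of 8.2 kcal/mol in electronic energy above the minimum at the reactant end of the path at B3LYP-D3(BJ)/def2-SVP in the gas phase.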